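I need two new bonds between `[CH:3]#[N+:4][S-:2]` and `Cc1cccc(/[CH:6]=[N:9]/C)c1`. C6-N9 drops to a single bond on both routes. C3-N4 is drawn triple on the left and double on the right. One molecule is a chain with C3 and S2 at its ends and N4 between them. The other has C6 and N9 joined by a double bond, with the methylphenyl ring on C6 and a methyl group on N9. Each end of the chain has to find a partner, and there are two ways to pair them.

The carbon to dipole carbon path joins C3 to C6 and S2 to N9: `[CH:3]#[N+:4][S-:2].Cc1cccc(/[CH:6]=[N:9]/C)c1>>Cc1cccc([C@@H:6]2[CH:3]=[N:4][S:2][N:9]2C)c1`. The carbon to dipole carbon path: this way round is one of two ways in which these two partners could add; calculation alone does not settle which way such partners take in an experiment. The carbon to dipole sulfur path joins C3 to N9 and S2 to C6: `[CH:3]#[N+:4][S-:2].Cc1cccc(/[CH:6]=[N:9]/C)c1>>Cc1cccc([C@@H:6]2[S:2][N:4]=[CH:3][N:9]2C)c1`. Each product holds a five-membered ring. The same four end atoms are in play on both paths, and the pairing is what differs. S2 sits on N9 in one ring and on C6 in the other. C3 takes whichever of those two atoms S2 leaves.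

Three things are open for me. How long are the forming bonds at each transition state? How far has each pair come? How high is each barrier?

I start with the distances. The optimised structure has 2.08 Å for C3-C6 and 2.52 Å for S2-N9 at the transition state of the carbon to dipole carbon path. Now I move to the other pairing. There the saddle point shows 2.08 Å for C3-N9 and 3.02 Å for S2-C6 at the transition state of the carbon to dipole sulfur path.

Lengths are one measure. Bond orders are the next. The bond orders are of Wiberg's kind, in the IAO basis, at B3LYP-D3(BJ)/def2-SVP. I take the pairing of C3 with C6 again: on average the two forming bonds stand at 37% of their change in bond order at the transition state of the carbon to dipole carbon path. For the pairing of C3 with N9, on average the two forming bonds stand at 19% of their change in bond order at the transition state of the carbon to dipole sulfur path.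

Where does each saddle point stand on its path? The transition state is early in both paths. And how evenly are the two new bonds shared out within each saddle point? The synchronicity at the transition state of the carbon to dipole sulfur path, 0.70, is smaller than that at the transition state of the carbon to dipole carbon path, 0.91.

All of this has been geometry and bonding. I need energies now. The level here is ωB97M-V/def2-TZVP//B3LYP-D3(BJ)/def2-SVP in the gas phase and the kind of energy electronic energy, save where another is named; a barrier is measured from the separated molecules. For the pair of barriers, from the carbon to dipole sulfur path to the carbon to dipole carbon path the barrier in electronic energy above the separated molecules at ωB97M-V/def2-TZVP//B3LYP-D3(BJ)/def2-SVP in the gas phase goes up by 12.2 kcal/mol, from 3.4 kcal/mol to 15.6 kcal/mol. As for the fork, the carbon to dipole sulfur path is favoured over the carbon to dipole carbon path, of the paths computed.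

I want the whole reaction as well, from the two molecules to the ring. The reaction energy in electronic energy between the separate, relaxed molecules of the two sides at ωB97M-V/def2-TZVP//B3LYP-D3(BJ)/def2-SVP in the gas phase on the carbon to dipole carbon path, -34.8 kcal/mol, is higher than that on the carbon to dipole sulfur path, -48.2 kcal/mol. I also note the barriers from the method that made the geometries. The barrier in electronic energy above the separated molecules at B3LYP-D3(BJ)/def2-SVP in the gas phase on the carbon to dipole carbon path, 11.1 kcal/mol, is higher than that on the carbon to dipole sulfur path, -0.9 kcal/mol.

One question remains. Does the mean share of bond-order change at the transition state go along with the barrier here? In this pair the lower barrier in electronic energy above the separated molecules at ωB97M-V/def2-TZVP//B3LYP-D3(BJ)/def2-SVP in the gas phase goes with the smaller mean share of their change in bond order that the two forming bonds have made at the transition state.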